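From `COC(=O)C[C:2]#[N+:8][S-:9].NC(=O)[CH:1]=[CH2:7]>>COC(=O)C[C:2]1=[N:8][S:9][C@H:1](C(N)=O)[CH2:7]1`, two bonds have to be made, C2-C7 and S9-C1, and two others have to give up bond order, C2-N8 and C7-C1. The step drawn here, read from left to right, is a 1,3-dipolar cycloaddition of a nitrile sulfide to an alkene.

The nitrile sulfide `COC(=O)C[C:2]#[N+:8][S-:9]` brings three reacting atoms in a chain: C2, N8 and S9. C2 is triple-bonded to N8, N8 carries a formal plus charge, and S9, bonded to N8 alone, carries a formal minus charge. Besides the triple bond, C2 bears a methylene group, and that methylene is attached to the carbonyl carbon of a methyl ester. The ester group appears unchanged on both sides of the reaction.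

The alkene `[CH2:7]=[CH:1]C(N)=O` is acrylamide. It brings two reacting atoms, C1 and C7, joined by a double bond. C1 carries one hydrogen and a primary amide group, attached through the amide carbonyl carbon. C7 is the unsubstituted end, a terminal methylene with two hydrogens.

Each end of the alkene takes a different end of the chain: C7 bonds to C2, the carbon end, and C1 bonds to S9, the sulfur end. N8 takes on no new partner. C2-N8 goes from the triple bond as drawn to a double bond, and C7-C1 drops to a single bond.

The product `COC(=O)C[C:2]1=[N:8][S:9][C@H:1](C(N)=O)[CH2:7]1` holds a new five-membered ring with sulfur and nitrogen next to each other, and both formal charges are gone. C2 now bears the ester side chain as its one substituent outside the ring, and C1 is a new stereocentre, drawn with a defined configuration, carrying sulfur, the amide group, C7 and one hydrogen.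

On geometries from B3LYP-D3(BJ)/def2-SVP throughout: electronic energies in the gas phase, with barriers from the complex of the two partners. From the separated molecules this step's barrier at B3LYP/def2-SVP reads 7.5 kcal/mol; they first bind to a complex 9.2 kcal/mol below them, and from that complex the barriers here are counted. The depth of the complex is no sharp number here: in a double-zeta basis close partners borrow each other's basis functions, and that lowers both the complex and the transition state by a few kcal/mol against the separated molecules. Between B3LYP/def2-SVP and B3LYP-D3(BJ)/def2-SVP this step's barrier moves by -1.5 kcal/mol: from 16.7 kcal/mol to 15.2 kcal/mol. That move has a median of -2.7 kcal/mol in its class (667 steps computed alike) and runs from -3.8 kcal/mol to -1.2 kcal/mol in eight of ten: this step lies inside that span. In eight of ten or more of these steps the class's median, added to the barrier at B3LYP/def2-SVP, gave the barrier at B3LYP-D3(BJ)/def2-SVP to within 1.5 kcal/mol: on a next step of the class computed alike allow for that much. For this step the sum is 14.0 kcal/mol and the barrier at B3LYP-D3(BJ)/def2-SVP 15.2 kcal/mol: 1.2 kcal/mol apart, within the allowance; without the median added the miss is 1.5 kcal/mol; this step is one of the 667 steps counted.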